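`C[C@H:4]1[CH-:8][C@@H](O)[N@@H+:6]1C`

The atoms in which this step takes place lie in a ring of four: the nitrogen N6, the carbon C4 that carries a methyl group, the carbon C8, and the carbon that carries the hydroxyl group. In the reactant `C[C@H:4]1[CH-:8][C@@H](O)[N@@H+:6]1C` N6 is drawn as an ammonium centre with a methyl group and a hydrogen of its own, and C8 is drawn as a carbanion, so the two formal charges stand across the ring from one another. The product `C/[CH:4]=[CH:8]\C(O)[NH:6]C` is an open chain with no formal charges. Reading one drawing against the other, N6-C4 breaks, and C8-C4 rises to a double bond. The nitrogen stays attached to the hydroxyl-bearing carbon, and no bond to hydrogen changes. The whole step is `C[C@H:4]1[CH-:8][C@@H](O)[N@@H+:6]1C>>C/[CH:4]=[CH:8]\C(O)[NH:6]C`.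

Three things are left open by the drawings. How high is the barrier to opening the ring? Where on the path does the transition state lie? And how long, and of what bond order, is N6-C4 at given places along the way?

Two conventions are needed. On the bonding side, by bond order is meant the Wiberg bond order in the IAO basis, by charge the IAO charge. On the energy side, what follows is electronic energy at B3LYP-D3(BJ)/def2-SVP in the gas phase wherever nothing else is named, with each barrier counted from the minimum at the reactant end of the path.

As to the general form of the path, the path has a single stage. The quantity to watch along it is the distance between the ammonium nitrogen and its methyl-bearing neighbour, with the bond order that goes with it. On the reactant side of the saddle point, 23% into the stretch of the path in which the bonds change, the electronic energy at B3LYP-D3(BJ)/def2-SVP in the gas phase stands at 9.1 kcal/mol above the minimum at the reactant end of the path; N6-C4 is 1.77 Å long (bond order 0.66).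

The next matter is the position of the saddle point itself. In the calculation, the transition state lies at 30% of the stretch of the path in which the bonds change, and judged by how far the bond changes have come, the transition state is early. A related marker concerns the breaking bond alone: N6-C4 reaches half of its change at 42% of the stretch of the path in which the bonds change.

Beyond the saddle point the thing to look at is again the separation of N6 and C4, now with the sign of the energy in view. On the product side, 76% into the stretch of the path in which the bonds change, the electronic energy at B3LYP-D3(BJ)/def2-SVP in the gas phase stands at 6.1 kcal/mol below the minimum at the reactant end of the path; N6-C4 is 2.17 Å long (bond order 0.14). No bond order for C8-C4 along the path is available, and so the discussion is silent on how its change relates to that of the ring bond to nitrogen.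

There remains the height of the barrier. The path's own energies yield a 9.4 kcal/mol barrier in electronic energy above the minimum at the reactant end of the path at B3LYP-D3(BJ)/def2-SVP in the gas phase. Single-point energies on the same geometries lead to a 10.8 kcal/mol barrier in electronic energy above the minimum at the reactant end of the path at ωB97M-V/def2-TZVP//B3LYP-D3(BJ)/def2-SVP in the gas phase.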